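A: The forecaster saw the drawn reaction, `C1NCCC(Oc2c3ccn(Cc4ccccc4)c3[n:7]cn2)C1.[CH3:8][Br:2]>>O(c1c2ccn(c2[n+:7](cn1)[CH3:8])Cc1ccccc1)C1CCNCC1.[Br-:2]`, along with the bonds that change, the level and the medium; it saw no number from the calculation.

B: What can be read off those drawings?

A: The substrate joins a five-membered ring to a six-membered ring that holds two nitrogens. A benzyl group stands on the nitrogen of the five-membered ring, and an ether oxygen links the six-membered ring to a saturated ring. N7 is bonded to the fusion carbon that also carries the benzyl-bearing nitrogen. The N7-C8 bond forms and C8-Br2 breaks, which leaves a positive charge on N7 and a bromide anion.

B: Name the step.

A: The step is a displacement of halide from an alkyl halide by a pyridine-type nitrogen.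

B: How did the forecaster reason toward a barrier?

A: The forecaster reasoned that two neutral partners giving a pair of ions would have to pay for separating charge. It thought the second ring nitrogen would make N7 less nucleophilic. It reasoned that the fused pyrrole nitrogen and the ether oxygen would push electron density into the ring. The benzyl group was thought to get in the way of the approach slightly. The forecaster judged that these donor effects and this hindrance would roughly offset each other.

B: And the shape of the transition state?

A: The forecaster expected a late transition state, with the carbon-bromine bond stretched and the forming N7-C8 bond short of its final length.

B: What stands behind the numbers we can set against that?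

A: The origin of coordinates and energies is OrbMol v2 (a neural network potential). The measure is gas-phase electronic energy, from the complex of both partners, except where stated.

B: How high is the step?

A: The computation gives a barrier of 33.4 kcal/mol. The blind forecast of 23.0 kcal/mol for the barrier lay 10.4 kcal/mol too low. A single initial conformer underlies the barrier.

B: What does the saddle point look like in terms of electrons?

A: GFN2-xTB yielded both the charges and the Wiberg bond orders. The substrate has given up charge at the saddle point, and the bromomethane has taken up charge at the saddle point. The two changing bonds show an N7-C8 bond order of 0.39 in the transition structure and a C8-Br2 bond order of 0.54.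

B: Now the distances, one bond at a time. What about the bond that breaks?

A: The bromomethane shows C8-Br2 measuring 1.94 Å at the path's start. Next comes C8-Br2 measuring 2.49 Å in the transition structure. The guess of 2.45 Å for C8-Br2 lay 0.04 Å too short.

B: And the bond that forms?

A: The cation shows an N7-C8 distance of 1.47 Å at the path's product end. Next comes N7-C8 measuring 1.93 Å in the transition structure. The guess of 2.03 Å for N7-C8 turned out 0.10 Å too long. The potential approximates ωB97M-V in def2-TZVPD.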